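Notes to self, reading the groups off the structures as drawn. On the ketene side, `C[CH:3]=[C:9]=O`, C3 carries a methyl group and one hydrogen and is double-bonded to C9, whose only other partner is an oxygen, held by a second double bond. On the other side, `CC(C)(C)C[CH:5]=[O:2]` is an aldehyde: C5 carries one hydrogen and a methylene group, and that methylene carries a tert-butyl group. O2 is the carbonyl oxygen on C5. The product as drawn is `CC(C)(C)C[C@H:5]1[C@@H:3](C)[C:9](=O)[O:2]1`.

The step drawn here, read from left to right, is a [2+2] cycloaddition of a ketene with a carbonyl compound to a beta-lactone.

Four bonds change, all among C3, C9, C5 and O2. Two bonds form: C3-C5 joins the methyl-bearing end of the ketene to the aldehyde carbon, and C9-O2 joins the central ketene carbon to the aldehyde oxygen. C3-C9 drops to a single bond. C5-O2 drops to a single bond. Both of these stay as links between their atoms. The unlabelled oxygen keeps its double bond to C9. The methyl group on C3 and the methylene on C5, with its tert-butyl group, are spectators in the drawing, and no hydrogen moves.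

The product has one new four-membered ring, with two ring atoms from each partner. C3 now bears the methyl group and its hydrogen as its two substituents outside the ring. C5 bears the methylene group and its hydrogen in the same way. C9 is now a lactone carbonyl carbon, and O2 is the ring oxygen. C3 and C5 are both stereocentres in the product as drawn, each with its configuration specified.

Counted from the separated molecules: electronic energies, gas phase, geometries from B3LYP-D3(BJ)/def2-SVP throughout. At B3LYP-D3(BJ)/def2-SVP this step's barrier is 18.9 kcal/mol, at ωB97M-V/def2-TZVP 23.2 kcal/mol: a move by +4.3 kcal/mol. Over 357 steps of the class, computed alike, that change has a median of +4.8 kcal/mol; its middle eight tenths run from +3.5 kcal/mol to +6.6 kcal/mol: this step lies inside that span. Add the class's median to a barrier at B3LYP-D3(BJ)/def2-SVP: in eight of ten or more of these steps the sum lay within 1.8 kcal/mol of the barrier at ωB97M-V/def2-TZVP; on a next step of the class allow for as much. Tried on this step: 23.7 kcal/mol expected, 23.2 kcal/mol found at ωB97M-V/def2-TZVP: off by 0.5 kcal/mol, inside the allowance.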